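`[H]/N=[C:8](/[N:3]=[CH:6]\[C:4](C)=[O:2])[NH2:1]`

Start with the bonds, and keep the atom labels in view. Two bonds have to be made, C4-N1 and C6-O2, and C8-N1 breaks. Write the reactant down as `[H]/N=[C:8](/[N:3]=[CH:6]\[C:4](C)=[O:2])[NH2:1]` and the product as `C[C:4]1([NH2:1])[O:2][CH:6]1[N:3]=[C:8]=N`. What do you read from the two drawings? N1 is the amino group. In the reactant it is bonded to C8, in the product to C4, the carbon that also bears the methyl group. O2 is the oxygen of the acetyl group, doubly bonded to C4 at the start. In the product it bridges C4 and C6, so a ring of three atoms has closed there. C4-O2 drops to a single bond, and C6-N3 drops to a single bond as well. C8-N3 rises to a double bond, which leaves C8 doubly bonded to two nitrogen atoms.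

What does the saddle point look like? There the reacting atoms form a ring of six atoms.

Now you need an energy, and an energy needs a convention. Here it is: the level is B3LYP-D3(BJ)/def2-SVP in the gas phase and the energies are given in electronic energy, unless something else is named; a barrier is counted from the minimum at the reactant end of the path. The saddle point and the minima on both sides were optimised at B3LYP-D3(BJ)/def2-SVP, and every other level is a single point on those structures. How high is the barrier at the geometry's own level? For this step you get a 41.8 kcal/mol barrier in electronic energy above the minimum at the reactant end of the path at B3LYP-D3(BJ)/def2-SVP in the gas phase. And where does the product end lie? You find a reaction energy in electronic energy between the minima at the two ends of the path at B3LYP-D3(BJ)/def2-SVP in the gas phase that comes to 19.9 kcal/mol.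

How far does the number depend on the level? Take the levels one at a time, beginning with the one whose name is closest. It yields a 42.2 kcal/mol barrier in electronic energy above the minimum at the reactant end of the path at B3LYP/def2-SVP//B3LYP-D3(BJ)/def2-SVP in the gas phase. As for the shift, in electronic energy in the gas phase, the change from B3LYP-D3(BJ)/def2-SVP to B3LYP/def2-SVP//B3LYP-D3(BJ)/def2-SVP moves the barrier, counted from the minimum at the reactant end of the path, by 0.3 kcal/mol, which counts as about the same. Beside it stands a reaction energy in electronic energy between the minima at the two ends of the path at B3LYP/def2-SVP//B3LYP-D3(BJ)/def2-SVP in the gas phase that comes to 19.2 kcal/mol.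

Next comes a level with another basis set. The single points return a 43.5 kcal/mol barrier in electronic energy above the minimum at the reactant end of the path at M06-2X/def2-TZVP//B3LYP-D3(BJ)/def2-SVP in the gas phase. Against the starting value, in electronic energy in the gas phase, the change from B3LYP-D3(BJ)/def2-SVP to M06-2X/def2-TZVP//B3LYP-D3(BJ)/def2-SVP raises the barrier, counted from the minimum at the reactant end of the path, by 1.7 kcal/mol. For the two ends of the path you have a reaction energy in electronic energy between the minima at the two ends of the path at M06-2X/def2-TZVP//B3LYP-D3(BJ)/def2-SVP in the gas phase that comes to 15.0 kcal/mol.

One level is left. What does it say about the two ends? Its answer is a reaction energy in electronic energy between the minima at the two ends of the path at ωB97M-V/def2-TZVP//B3LYP-D3(BJ)/def2-SVP in the gas phase that comes to 18.8 kcal/mol. For the climb it has a 43.3 kcal/mol barrier in electronic energy above the minimum at the reactant end of the path at ωB97M-V/def2-TZVP//B3LYP-D3(BJ)/def2-SVP in the gas phase. Set against the geometry's own level, in electronic energy in the gas phase, the change from B3LYP-D3(BJ)/def2-SVP to ωB97M-V/def2-TZVP//B3LYP-D3(BJ)/def2-SVP raises the barrier, counted from the minimum at the reactant end of the path, by 1.4 kcal/mol.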